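`O=[C:8]=[C:2](F)F.[CH:7]#[CH:1]`

Exam question: how far along its path does the saddle point of this step lie, how does that go with the reaction energy, and does this step go with its class?

Two fluorine atoms sit on C2 in the reaction `O=[C:8]=[C:2](F)F.[CH:7]#[CH:1]>>O=[C:8]1[C:2](F)(F)[CH:1]=[CH:7]1`, an oxygen atom is double-bonded to C8, and C1 and C7 each carry one hydrogen atom. The step drawn here, read from left to right, is a [2+2] cycloaddition of a ketene with an alkyne to a cyclobutenone.

The backbone of the ketene `O=[C:8]=[C:2](F)F` runs from the oxygen atom through C8 to C2, with both fluorine atoms on C2. C8 has two neighbours, the oxygen atom and C2, and C2 has three, C8 and the two fluorine atoms. The alkyne `[CH:7]#[CH:1]` bears a hydrogen atom at each end, and its two carbons differ by their labels alone: C1 and C7 are each bonded to one hydrogen atom and to each other.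

Two bonds form. C2-C1 is a new bond between the carbon with the fluorine atoms and one alkyne carbon, and C8-C7 is a new bond between the carbonyl carbon and the other alkyne carbon. C2-C8 drops to a single bond, and C7-C1 is drawn triple in the alkyne and double in the product. The carbon-oxygen double bond on C8 stays as drawn, and so do both carbon-fluorine bonds and both bonds to hydrogen.

The product `O=[C:8]1[CH:7]=[CH:1][C:2]1(F)F` is a four-membered ring. Read around it, the atoms are C8, C2, C1 and C7, and C7 is joined back to C8. C2 now has four neighbours: C8, C1 and the two fluorine atoms. C8 has three: the oxygen atom, C2 and C7. In the product C1 stands next to the carbon that bears both fluorine atoms, and C7 stands next to the carbon that bears the oxygen atom.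

A bond's progress is the share made of its change in Wiberg bond order from end to end of the path; the energies, electronic, in the gas phase, at B3LYP-D3(BJ)/def2-SVP, count from the complex of the two partners. 9.8 kcal/mol up to the saddle point, -69.0 kcal/mol from end to end of the path. The saddle point in numbers: C2-C1 2.75 Å (bond order 0.11) and C8-C7 1.95 Å (bond order 0.36). On the mean the two forming bonds have come 23% of their way at the saddle point; the 39 steps of its class computed alike show a median of 42%, eight of ten between 29% and 46%: this step lies under the lower end of that span. Up to a reaction energy of -40.0 kcal/mol, their median, these steps make up the more downhill half, with saddle points at a median of 36%; the other half at 45%: in this class the bonds have come less far at the saddle points of the more downhill steps; this step is of the more downhill half. Three classes computed alike, in the order of their median reaction energies, each with that median and with the median of how far the bonds have come at its saddle points: this step's own class, 39 steps: -40.0 kcal/mol, 42%; 701 steps of the kind a 1,3-dipolar cycloaddition of a nitrile sulfide to an alkene: -34.9 kcal/mol, 27%; 218 steps of the kind a [1,5]-sigmatropic shift of a silyl group around a cyclopentadiene ring: +1.8 kcal/mol, 51%. In 0 of every 100 steps of this step's class the bond that stands in C2-C1's place is further along at the saddle point than the one in C8-C7's, in 97 the other way round; in 3 the two are level or no call can be made; in this step C8-C7 is the further along. Eight of ten or more of the steps of this step's class keep within 13 points of its median; allow for as much on a next step of the class; less far the more downhill that next step is. At the more reliable ωB97M-V/def2-TZVP the median reaction energy for the 1,3-dipolar cycloaddition of a nitrile sulfide to an alkene would be about -45 kcal/mol in place of -34.9 kcal/mol.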